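`CC[C:3](=[O:10])[CH:9]=[C:8]=[O:5].CO[C:1]#[CH:6]`

An ethyl group sits on the ketone carbon C3, and a methoxy group sits through its oxygen on the alkyne carbon C1, in the reaction `CC[C:3](=[O:10])[CH:9]=[C:8]=[O:5].CO[C:1]#[CH:6]>>CC[c:3]1[o:10][c:1](OC)[cH:6][c:8](=[O:5])[cH:9]1`. As drawn, from left to right, this step is a [4+2] cycloaddition of an alpha-oxoketene with an alkyne to a 4H-pyran-4-one. The ketene partner, `CC[C:3](=[O:10])[CH:9]=[C:8]=[O:5]`, offers a chain of four atoms to the reaction: the ketone oxygen O10 on C3, then C3 joined by a single bond to the methine carbon C9, then C9 joined by a double bond to the ketene carbon C8. C8 bears no hydrogen, and its second double bond goes to O5. C9 bears one hydrogen and stands between the ketone carbon and the ketene carbon. The alkyne `CO[C:1]#[CH:6]` is terminal: C6 bears one hydrogen, C1 bears the methoxy oxygen, and a triple bond joins the two carbons. Two bonds form, and they join the ends of the four-atom chain to the alkyne. O10-C1 is the new bond from the ketone oxygen to the methoxy-bearing carbon, and C8-C6 is the new bond from the ketene carbon to the hydrogen-bearing alkyne carbon. The drawn bonding within the chain changes as well: O10-C3 drops to a single bond, C3-C9 rises to a double bond, and C9-C8 drops to a single bond. C1-C6 is a triple bond in the alkyne and a double bond in the product. Each hydrogen stays on the carbon that bore it. The product, `CC[c:3]1[o:10][c:1](OC)[cH:6][c:8](=[O:5])[cH:9]1`, has a new six-membered ring of five carbons and one oxygen, with O10 as the ring oxygen; C3 bears the ethyl group, C1 the methoxy group, C6 and C9 one hydrogen each, and C8 bears O5 as a carbonyl oxygen outside the ring. On geometries from B3LYP-D3(BJ)/def2-SVP throughout: electronic energies in the gas phase, with barriers from the separated molecules. +3.1 kcal/mol: by so much this step's barrier moves from B3LYP-D3(BJ)/def2-SVP, 4.0 kcal/mol, to B3LYP-D3(BJ)/def2-TZVP, 7.1 kcal/mol. The 127 steps of its class computed alike show +3.4 kcal/mol in the median for that change, eight of ten between +2.9 kcal/mol and +4.1 kcal/mol: this step lies inside that span. In eight of ten or more of these steps the class's median, added to the barrier at B3LYP-D3(BJ)/def2-SVP, gave the barrier at B3LYP-D3(BJ)/def2-TZVP to within 0.7 kcal/mol: on a next step of the class computed alike allow for that much. For this step too the sum came within the allowance: 7.4 kcal/mol, 0.3 kcal/mol from its barrier at B3LYP-D3(BJ)/def2-TZVP; taken as it is, the barrier at B3LYP-D3(BJ)/def2-SVP misses that at B3LYP-D3(BJ)/def2-TZVP by 3.1 kcal/mol; this step is one of the 127 steps counted.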